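The forecaster could see the drawn structures, the list of bonds that change, and the level and medium of the calculation to come; it could see no energy, no length and no bond order. The starting material is `[H]/[N:9]=[C:3](/NC)[CH:8](C)[CH:4]=[CH2:7]`. It carries an imine nitrogen N9 on C3, a methylamino group on the same carbon, and next to C3 the carbon C8, which bears a methyl group and the vinyl group made of C4 and C7. The products are `CN/[C:3]([NH2:9])=[CH:8]/C` and `[CH:7]#[CH:4]`. Reading one side against the other, H7 leaves the terminal vinyl carbon and ends on nitrogen: C7-H7 breaks and N9-H7 forms. The bond C8-C4 breaks, and this sets the two-carbon fragment free. In the drawn structures C4-C7 rises to a triple bond, C8-C3 rises to a double bond, and C3-N9 drops to a single bond. The reacting atoms N9, C3, C8, C4, C7 and H7 form a ring of six atoms at the transition state.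

From these structures the forecaster reasoned toward a barrier by weighing two sides. It thought that the amidine nitrogen should accept the hydrogen readily, and that the methylamino group on C3 and the methyl group on C8 should help the cleavage along. Against this, the forecaster argued that building a triple bond out of an unactivated terminal vinyl group should cost energy overall, and that the help from nitrogen would make up for only part of that cost. The forecaster concluded that fragmentations expelling this small alkyne should rank among the hardest of their family, and its guessed barrier was set accordingly. With such a slope, the forecaster inferred that the saddle point should lie toward the product side. It pictured the bond from C7 to hydrogen as considerably stretched, and it expected the bond between C8 and C4 to be on the way to breaking.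

The geometry comes before the energy. In the optimised structures the hydrogen starts with C7-H7 measuring 1.09 Å at the reactant end of the path, and the saddle point has C7-H7 measuring 1.78 Å at the transition state. The forecast of 1.40 Å for C7-H7 is 0.38 Å shorter than the calculated value. On the receiving side the calculation finds N9-H7 measuring 1.10 Å, to be set beside N9-H7 measuring 1.02 Å at the product end of the path. The carbon skeleton is the next item: it goes from C8-C4 measuring 1.52 Å at the reactant end of the path to C8-C4 measuring 2.15 Å at the transition state. For this distance, the forecast of 2.10 Å for C8-C4 is 0.05 Å shorter than the calculated value and counts as a hit. The saddle point is characterised by a single imaginary frequency of 520i cm-1; of the stretching of the three forming and breaking bonds in the imaginary mode, C7-H7 makes up 58%, and of the stretching of the three forming and breaking bonds in the imaginary mode, C8-C4 makes up 32%.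

The energy needs its convention stated once: what follows is electronic energy at ωB97M-V/def2-TZVP on geometries from B3LYP-D3(BJ)/def2-SVP in the gas phase wherever nothing else is named, with each barrier counted from the minimum at the reactant end of the path. The two ends of the path are separated by a reaction energy of 43.6 kcal/mol in electronic energy between the minima at the two ends of the path at ωB97M-V/def2-TZVP//B3LYP-D3(BJ)/def2-SVP in the gas phase. The climb to the saddle point comes out as a 73.3 kcal/mol barrier in electronic energy above the minimum at the reactant end of the path at ωB97M-V/def2-TZVP//B3LYP-D3(BJ)/def2-SVP in the gas phase. The blind forecast of 58.0 kcal/mol for the barrier in electronic energy above the minimum at the reactant end of the path at ωB97M-V/def2-TZVP//B3LYP-D3(BJ)/def2-SVP in the gas phase lies 15.3 kcal/mol under the calculated value.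

What remains is how far the bonds have come at the saddle point, and here charges are IAO charges and bond orders are Wiberg bond orders in the IAO basis, at B3LYP-D3(BJ)/def2-SVP. By this count C7-H7 has made 79% of its change in bond order at the transition state, N9-H7 has made 78% of its change in bond order, and C8-C4 has made 62% of its change in bond order. Over the set, the three forming and breaking bonds have made 73% of their change in bond order on average. As to the position of the saddle point on the path, the blind forecast that the transition state would be late holds: the saddle point is late.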